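Here is the step as drawn: `C[C:3](=O)[O:8]/[C:7](C)=[C:2](/c1ccncc1)[C:4](C(F)(F)F)=[O:9]>>C[C:3](=O)[O:9]/[C:4](C(F)(F)F)=[C:2](/c1ccncc1)[C:7](C)=[O:8]`. The forecaster thought of one acetyl group travelling from O8 to O9. The step drawn here, read from left to right, is a 1,5-shift of an acyl group between the two oxygens of an enol ester of a 1,3-dicarbonyl compound.

I read the atoms for myself before going on. C3 is the carbonyl carbon of the acetyl group. In the reactant it is bonded to O8. O8 is bonded to C7, and C7 carries a methyl group. C7 is double-bonded to C2. C2 carries the pyridine ring and is also bonded to C4. C4 bears the trifluoromethyl group and the ketone oxygen O9. The acetyl group keeps its own carbonyl oxygen throughout. The methyl group stays on C7 and the trifluoromethyl group stays on C4. The pyridine ring stays on C2. That settles the drawn changes. O9-C3 forms and O8-C3 breaks. C4-C2 rises to a double bond and C7-O8 rises to a double bond. O9-C4 drops to a single bond and C2-C7 drops to a single bond.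

Now the reasoning from the structures alone. The forecaster pictured a closed loop through O8, C7, C2, C4, O9 and C3. The forecaster reasoned that C3 should be pulled toward O9 as it lets go of O8. The double bonds should exchange roles across C7, C2 and C4. C3 should pass through a roughly tetrahedral arrangement between the two oxygens. The forecaster argued that this arrangement would temper the barrier. The trifluoromethyl group on C4 was thought to pull electron density away from O9. That pull should make O9 a poorer nucleophile and should raise the barrier. The forecaster reasoned that the forming bond should be a little shorter than the breaking one. The forecaster judged that the transition state should still stand central. The forecaster guessed one value for the barrier and one length for each of the two bonds at C3.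

I stop there and turn to what was computed. I fix the convention now: barriers are counted from the reactant at its lowest located minimum; unless something else is named they are given in electronic energy with zero-point energy, in the gas phase, at PBE0-D3(BJ)/def2-SVP//B3LYP-D3(BJ)/def2-SVP. I take the two ends of the step to begin with, and the calculation has a reaction energy of 0.9 kcal/mol in electronic energy with zero-point energy between the separate, relaxed molecules of the two sides at PBE0-D3(BJ)/def2-SVP//B3LYP-D3(BJ)/def2-SVP in the gas phase. Now the top of the path. The climb to the saddle point comes out as a barrier of 12.9 kcal/mol in electronic energy with zero-point energy above the reactant at its lowest located minimum at PBE0-D3(BJ)/def2-SVP//B3LYP-D3(BJ)/def2-SVP in the gas phase. The blind forecast of 26.0 kcal/mol for the barrier in electronic energy with zero-point energy above the reactant at its lowest located minimum at PBE0-D3(BJ)/def2-SVP//B3LYP-D3(BJ)/def2-SVP in the gas phase lies 13.1 kcal/mol over the calculated value.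

I commit to the bonds at C3 next, one at a time. The new bond has its end point in the product, where the path closes with an O9-C3 distance of 1.39 Å at the product end of the path. Back at the saddle point, the optimised structure has an O9-C3 distance of 1.77 Å at the transition state. The forecast of 1.85 Å for O9-C3 is 0.08 Å longer than the calculated value and counts as a hit.

Now the bond that leaves. The path opens with an O8-C3 distance of 1.39 Å at the reactant end of the path. The saddle point carries an O8-C3 distance of 1.78 Å at the transition state. The forecast of 1.95 Å for O8-C3 is 0.17 Å longer than the calculated value. Side by side, O9-C3 at the transition state, 1.77 Å, and O8-C3, 1.78 Å, are about the same.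

I switch from lengths to electrons. Bond orders are Wiberg bond orders in the IAO basis and charges are IAO charges, at B3LYP-D3(BJ)/def2-SVP. At the saddle point I find O9-C3 with a bond order of 0.43 at the transition state and O8-C3 with a bond order of 0.43. On the C4 side stand C4-C2 with a bond order of 1.39 and O9-C4 with a bond order of 1.41. On the C7 side stand C7-O8 with a bond order of 1.46 and C2-C7 with a bond order of 1.26.

The charges come next, each atom at both points. O8 carries -0.33 e on O8 at the reactant end of the path and -0.38 e on O8 at the transition state. C3 carries 0.54 e on C3 at the reactant end of the path and 0.55 e on C3 at the transition state.

One question is left. Where on the path does the saddle point stand? For the forming bond, O9-C3 has covered 45% of the way to its product bond order. For the breaking bond, O8-C3 has covered 56% of the way to its product bond order. Across the pair, on average the two forming and breaking bonds stand at 50% of their change in bond order. The calculation also assigns a synchronicity of 0.90 at the transition state, and the path has a single stage. The blind forecast that the transition state would be central holds: the transition state is central.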